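`CC/[N:8]=[CH:1]/[N:4](C)[C:2](C)=O>>CC[N:8](/[CH:1]=[N:4]/C)[C:2](C)=O`

`CC/[N:8]=[C:1](\c1cccnc1)[N:4](C)[C:2](C)=O>>CC[N:8](/[C:1](c1cccnc1)=[N:4]/C)[C:2](C)=O`

As drawn, from left to right, either reaction is a 1,3-shift of an acyl group between the two nitrogens of an amidine.

Same in both: the chain N8, C1, N4, with an ethyl group on N8, a methyl group on N4, and an acetyl group whose carbonyl carbon is C2. In each reactant N8 is the imine-type nitrogen, double-bonded to C1 and carrying the ethyl group. N4 is the amide-type nitrogen, singly bonded to C1 and holding both the methyl and the acetyl group. So each reactant is an acetyl amidine with the acetyl group on N4.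

Bond changes, identical for the hydrogen member and the 3-pyridyl member: C2-N8 forms and C2-N4 breaks. C2 keeps its methyl group and its oxygen. Inside the amidine, N4-C1 rises to a double bond and C1-N8 drops to a single bond.

The one thing changed between the two is the group on C1: the hydrogen member has a hydrogen atom there, the 3-pyridyl member a 3-pyridyl ring. C1 stands between N4 and N8, so this group sits next to the two atoms that trade the bond to C2, and C1 itself makes no bond to C2 at either end.

Each product is again an acetyl amidine, now with the ethyl and acetyl groups on N8 and the methyl group alone on N4, which is double-bonded to C1.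

At 1.0 kcal/mol or less a gap counts as too close to call; the kind of energy and the medium stay the same throughout: electronic energy, in the gas phase; a barrier means, for both members, the height above the reactant at its lowest located minimum; each structure is the one optimised at B3LYP-D3(BJ)/def2-SVP, whatever the level of its energy.

At M06-2X/def2-TZVP, the hydrogen member has a barrier of 43.4 kcal/mol and the 3-pyridyl member one of 33.2 kcal/mol; between the two lies a gap of 10.2 kcal/mol, the 3-pyridyl member being the lower.

For the hydrogen member the barrier at ωB97M-V/def2-TZVP is 41.6 kcal/mol, for the 3-pyridyl member it is 31.5 kcal/mol; the 3-pyridyl member's is the lower by 10.1 kcal/mol.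

Set against M06-2X/def2-TZVP, ωB97M-V/def2-TZVP moves the hydrogen member's barrier by -1.8 kcal/mol and the 3-pyridyl member's by -1.7 kcal/mol; the gap between the two, counted as the 3-pyridyl member's barrier less the hydrogen member's, changes from -10.2 kcal/mol to -10.1 kcal/mol, by 0.1 kcal/mol.

Among 71 counted pairs that 64 reactions of the class form, 1.8 kcal/mol is the median size of a barrier's move and 0.2 kcal/mol that of a gap's; eight of ten gaps move by 0.6 kcal/mol or less; where the gap is called at M06-2X/def2-TZVP, in 47 pairs, the order holds at ωB97M-V/def2-TZVP in 45, turns in none and is too close to call in 2; this pair is among those counted.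

Should a further pair of this class come up, take the gap at M06-2X/def2-TZVP as the estimate of the gap at ωB97M-V/def2-TZVP, usually to within 0.6 kcal/mol; the barriers themselves move at least twice as far: 1.8 kcal/mol in the median against 0.2 kcal/mol; none of these numbers says how accurate either level is.

For this pair the gap's move is 0.1 kcal/mol: within the 0.6 kcal/mol that covers eight cases of ten; the 3-pyridyl member has the lower barrier at M06-2X/def2-TZVP and at ωB97M-V/def2-TZVP alike: the order holds.

How often such an estimate holds was counted on some computed cases of the class; for further cases it may hold less often.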